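`[H]/[N:6]=[N+:9](\[CH-:8]C)[CH2:7]C`

The bond to be made is C8-C7 and the bond to be broken is C7-N9, in the step `[H]/[N:6]=[N+:9](\[CH-:8]C)[CH2:7]C>>[H]/[N:6]=[N:9]\[CH:8](C)[CH2:7]C`. A carbon-carbon bond forms and a carbon-nitrogen bond breaks: this step and the other members of its class, steps that start from one molecule, taken from a public data set and computed anew, share this pattern of bonds. The class takes in which changing bonds share an atom and leaves out all else in a structure; in size the members go up to 10 non-hydrogen atoms. The reactant is an open chain, neutral overall, with two separated formal charges. N9 carries the formal positive charge and has three neighbours: N6 through a double bond, C8 and C7 through single bonds. N6 is the terminal nitrogen and bears one hydrogen. C8 carries the formal negative charge and bears one hydrogen and a methyl group. C7 is a methylene carbon with a methyl group of its own, so N9 holds an ethyl group through C7. C7 and C8 are both attached to N9 and have no bond to each other in the reactant. The step takes the ethyl group from N9 to the neighbouring C8. At the saddle point, C7, C8 and N9 form a three-membered ring, and N6 lies outside it. New in the product is the C8-C7 bond: C8 now bears a hydrogen, a methyl group, the ethyl group and N9, with no formal charge, and N9 has two neighbours, N6 and C8, also with no formal charge. Counted from the minimum at the reactant end of the path: electronic energies, gas phase, geometries from B3LYP-D3(BJ)/def2-SVP throughout. -0.3 kcal/mol: by so much this step's barrier moves from B3LYP/def2-SVP, 58.8 kcal/mol, to B3LYP-D3(BJ)/def2-SVP, 58.5 kcal/mol. That move has a median of +0.3 kcal/mol in its class (155 steps computed alike) and runs from -0.3 kcal/mol to +0.8 kcal/mol in eight of ten: this step lies at the lower edge of that span. The class's median move, +0.3 kcal/mol, is small: what counts on a next step of this class computed alike is the allowance: the barrier at B3LYP/def2-SVP with the median added came within 0.6 kcal/mol of the barrier at B3LYP-D3(BJ)/def2-SVP in eight of ten or more of these steps. Taken as it is, this step's barrier at B3LYP/def2-SVP misses the one at B3LYP-D3(BJ)/def2-SVP by 0.3 kcal/mol; the class's median added gives a sum of 59.1 kcal/mol, 0.6 kcal/mol away: within the allowance; on this step the median added makes the miss larger, not smaller. This step is one of the 155 steps counted.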